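Which bonds change when this nitrile sulfide meets this alkene, and what sits at the atoms that react?

Start with the groups on the reacting atoms in the drawing: `C[C:3]#[N+:6][S-:7].C[C:5](C)=[CH:8]c1ccco1>>C[C:3]1=[N:6][S:7][C:5](C)(C)[C@H:8]1c1ccco1`.

The step drawn here, read from left to right, is a 1,3-dipolar cycloaddition of a nitrile sulfide to an alkene.

Two molecules stand on the left. In the nitrile sulfide, a methyl group sits on C3, which is triple-bonded to N6, and N6 is bonded to the terminal S7. N6 bears a formal positive charge and S7 a formal negative one. In the alkene, C5 carries two methyl groups and is double-bonded to C8. C8 carries one hydrogen and a furan ring, attached through the ring carbon next to the ring oxygen.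

One molecule stands on the right: a five-membered ring of C3, N6, S7, C5 and C8, with no formal charges. Two bonds form: C3-C8 and S7-C5. Each joins an end of the nitrile sulfide to an end of the alkene. No atom leaves either partner. C8-C5 drops to a single bond, and C3-N6 is drawn as a double bond in place of the triple one. C8 is drawn as a stereocentre with a defined configuration.

Only the level of the energy changes: the geometries are those of B3LYP-D3(BJ)/def2-SVP; each reaction energy is taken between the separate, relaxed molecules of the two sides; the comparison is of electronic energies in the gas phase.

At B3LYP-D3(BJ)/def2-SVP this step's reaction energy is -38.7 kcal/mol; at B3LYP-D3(BJ)/def2-TZVP it is -35.3 kcal/mol; the shift is +3.4 kcal/mol.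

For this class (792 counted steps), the shift has its median at +3.6 kcal/mol; +2.7 kcal/mol to +4.7 kcal/mol holds eight of ten; among those counted, this step lies inside that span.

For a further step in this class, its reaction energy at B3LYP-D3(BJ)/def2-SVP plus 3.6 kcal/mol stands for the one at B3LYP-D3(BJ)/def2-TZVP, allowing 1.1 kcal/mol (how far the span above reaches from its median); that margin is on the change of level alone.

For this step the rule yields -38.7 kcal/mol plus 3.6 kcal/mol, that is -35.1 kcal/mol, where B3LYP-D3(BJ)/def2-TZVP gives -35.3 kcal/mol, 0.2 kcal/mol away, inside the margin. With the geometries unchanged, a better level, ωB97M-V/def2-TZVP, gives this step a reaction energy of -48.0 kcal/mol.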